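Which bonds have to be made and broken in `N#CC[C:3]#[N+:7][N-:2][CH:9]=[CH2:4]>>N#CC[C:3]1=[N:7][N:2]=[CH:9][CH2:4]1`, and what becomes of C3-C4, C3-N7, C9-C4 and N2-C9? As drawn, from left to right, this step is a 1,5-electrocyclisation of an N-vinyl nitrile imine. On the left you have one open chain with two formal charges: plus on N7, minus on N2. C3 bears a cyanomethyl group and is triply bonded to N7. The vinyl group stands on N2: C9 is its inner carbon, with one hydrogen, and C4 is its methylene end. On the right you have a neutral five-membered ring. Neither N7 nor N2 carries a formal charge on that side. What is new in the ring? C3-C4 forms, and it is the one new bond, joining the carbon of the former triple bond to the methylene end. What is lost? As drawn, no bond breaks outright. And the bonds that stay? C3-N7 drops to a double bond, C9-C4 drops to a single bond, and N2-C9 rises to a double bond. The level is B3LYP-D3(BJ)/def2-SVP in the gas phase, for geometries and harmonic frequencies too; in this class one molecule becomes another; for both reaction energies the reactant side's energy is taken off the product side's: a difference between the reactant and the product, each at its lowest located minimum; free energies are for ideal gases at 298.15 K, each species at 1 atm. For this step the calculation gives a reaction energy of -40.5 kcal/mol in electronic energy and of -37.7 kcal/mol in free energy: its correction is +2.8 kcal/mol. Zero-point energy and thermal enthalpy give +0.5 kcal/mol of the correction, the entropy term +2.3 kcal/mol. Over 14,077 computed steps of every class in which one molecule becomes another (up to 26 non-hydrogen atoms), around a median of 0.0 kcal/mol, four in five of the corrections lie from -1.7 kcal/mol to +2.8 kcal/mol; without a class to go by, the estimate is the electronic reaction energy itself, give or take 2.8 kcal/mol. Counting this class alone, 133 steps give a median correction of +3.5 kcal/mol, four in five between +2.4 kcal/mol and +4.0 kcal/mol; the step told here stands inside that range. The finer rule puts the reaction energy in free energy of a further step of the class at its electronic reaction energy plus 3.5 kcal/mol, margin 1.1 kcal/mol (how far that range reaches from its median); such a margin covers the correction alone and says nothing of how accurate either reaction energy is. Here the rule by the count of molecules leaves -40.5 kcal/mol as it stands, and the calculation gives -37.7 kcal/mol: a gap of 2.8 kcal/mol, inside that rule's margin of 2.8 kcal/mol. The class's rule, worked likewise: -40.5 kcal/mol plus 3.5 kcal/mol gives -37.0 kcal/mol, 0.7 kcal/mol from the computed -37.7 kcal/mol, inside the class's margin of 1.1 kcal/mol; of the two the class's rule lands nearer. This step's electronic reaction energy is better taken from ωB97M-V/def2-TZVP, which on the same geometries gives -53.1 kcal/mol.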